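`C[B:3](C)[C@H:1]1[CH:8]=[CH:5][CH:2]=[C:9]1C1CC1>>C[B:3](C)[C@@H:8]1[CH:1]=[C:9](C2CC2)[CH:2]=[CH:5]1`

`C[B:3](C)[C@@H:1]1[CH:8]=[CH:5][CH:2]=[C:9]1C(F)(F)F>>C[B:3](C)[C@H:8]1[CH:1]=[C:9](C(F)(F)F)[CH:2]=[CH:5]1`

Each of the two reactions drawn here, read from left to right, is a [1,5]-sigmatropic shift of a boryl group around a cyclopentadiene ring.

Both the cyclopropyl member and the trifluoromethyl member start from a five-membered carbon ring with two double bonds and one saturated ring carbon. In both, that saturated carbon is C1, which bears one hydrogen and the boron atom B3, and B3 carries two methyl groups. Round the ring from C1 stand C8, C5, C2 and C9, and C9 is bonded back to C1. In the same step B3-C8 forms and B3-C1 breaks, so boron passes from C1 to its ring neighbour C8. C1-C9 rises to a double bond and C5-C2 rises to a double bond, while C8-C5 drops to a single bond and C2-C9 drops to a single bond. The one group that differs stands on C9: a cyclopropyl ring in the cyclopropyl member, a trifluoromethyl group in the trifluoromethyl member. C9 forms no bond to boron and is directly bonded to C1, the atom that parts with boron. Each product is again a cyclopentadiene, now saturated at C8, which bears B3 and one hydrogen. C1 lies between C8 and the substituted C9.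

One set of geometries, from the gas phase, serves both media; for either member a barrier is the height above the reactant at its lowest located minimum; every barrier below is an electronic energy at B3LYP-D3(BJ)/def2-SVP; two barriers that lie 1.0 kcal/mol or less apart count as too close to call.

In the gas phase the calculation gives 3.6 kcal/mol for the cyclopropyl member and 6.6 kcal/mol for the trifluoromethyl member: the cyclopropyl member has the lower barrier, by 3.0 kcal/mol.

In a conductor-like polarizable continuum model of acetonitrile the barrier is 3.7 kcal/mol for the cyclopropyl member and 6.5 kcal/mol for the trifluoromethyl member: the cyclopropyl member has the lower barrier, by 2.8 kcal/mol.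

Set against the gas phase, the conductor-like model of acetonitrile moves the cyclopropyl member's barrier by +0.1 kcal/mol and the trifluoromethyl member's by -0.1 kcal/mol; the gap, the trifluoromethyl member's barrier less the cyclopropyl member's, goes from +3.0 kcal/mol to +2.8 kcal/mol: a move of 0.2 kcal/mol.

Among 71 counted pairs that 53 reactions of the class form, 0.1 kcal/mol is the median size of a barrier's move and 0.2 kcal/mol that of a gap's; eight of ten gaps move by 0.9 kcal/mol or less; among the 45 pairs with a called gap in the gas phase the order is the same in the conductor-like model of acetonitrile for 30, the other way round for none and too close to call for 15; this pair is among those counted.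

With a further pair of the class in view, the gap in the gas phase carries over to the conductor-like model of acetonitrile as it is, within 0.9 kcal/mol in eight cases of ten; the barriers themselves move no further in this class: 0.1 kcal/mol in the median against 0.2 kcal/mol; how true the continuum model is lies outside these numbers.

The gap of this pair moves by 0.2 kcal/mol, which lies within the 0.9 kcal/mol that covers eight cases of ten; the cyclopropyl member has the lower barrier in the gas phase and in the conductor-like model of acetonitrile alike: the order holds.

How often such an estimate holds was counted on some computed cases of the class; for further cases it may hold less often.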